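On seeing `c1(ccc(cc1)-c1c(c1-c1ccc(cc1)OC[C:3]#[CH:4])=O)OCC#C.c1c(OC)ccc(c1)[N:8]=[N+:6]=[N-:2]>>c1cc(-[n:8]2[cH:4][c:3](COc3ccc(-c4c(c4-c4ccc(cc4)OCC#C)=O)cc3)[n:2][n:6]2)ccc1OC`, the forecaster thought that the anisyl azide would add across one terminal triple bond of the substrate, with the rest of that molecule as a remote spectator. The forecaster saw the structures, the bonds that change, the method and the questions, but no number.

This is a cycloaddition of an azide to a terminal alkyne that gives the 1,4-triazole.

Which atoms are involved? In the reactants, C4 is the terminal carbon of the triple bond and C3 bears the oxymethylene group. N8 bears the anisyl ring and N2 is the terminal nitrogen of the azide. As drawn, C4-N8 and C3-N2 form. In the product, a five-membered triazole ring joins the two molecules. The second terminal triple bond of the substrate and its three-membered ring with the carbonyl group stand unchanged in the product.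

How high should the barrier be? The forecaster reasoned that the alkyne was unactivated, since the oxymethylene group withdrew electrons only weakly. The anisyl group was thought to offer no strong push. The forecaster expected the cost of bending the azide and the alkyne to dominate the barrier. It reasoned that dispersion between the aromatic rings and the large substrate would lower the value somewhat.

What should the transition state look like? The forecaster reasoned that C4 would meet N8, the nitrogen with the larger coefficient in the azide's highest occupied orbital. It expected C4-N8 to be the more advanced bond and C3-N2 the less advanced one. It expected the difference between them to stay small, because neither partner seemed strongly polarised.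

What does the climb come to? Values are gas-phase electronic energy, measured from the isolated molecules. The origin of both geometries and energies is OrbMol v2 (a neural network potential). The potential imitates ωB97M-V with def2-TZVPD. A small network taught on like steps at the potential's target DFT level corrected geometries and energies alike. The step comes out with a 17.6 kcal/mol barrier. The blind guess of 17.0 kcal/mol for the barrier was 0.6 kcal/mol too low. For the whole reaction, the calculation yields a -74.8 kcal/mol reaction energy, between the separate, relaxed molecules of the two sides. The barrier is that of one initial conformer.

Next come the bonds at the saddle point. The charges and the Wiberg bond orders were computed with GFN2-xTB. The two forming bonds appear as C4-N8 with a bond order of 0.24 at the saddle and C3-N2 with a bond order of 0.26. The alkyne bond and the azide bond to N2 appear as C4-C3 with a bond order of 2.59 and N6-N2 with a bond order of 2.08.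

What remains is the distances. The new ring in the product has C4-N8 of length 1.35 Å at the path's product end and a C3-N2 distance of 1.36 Å at the end of the path. Turning to the optimised saddle point, the structure has C4-N8 measuring 2.13 Å at the saddle. The forecast of 2.15 Å for C4-N8 was 0.02 Å too long. The same structure also has a C3-N2 length of 2.15 Å at the saddle. The guess of 2.25 Å for C3-N2 came out 0.10 Å too long.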